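What exactly does a chemist mean by "the barrier" of this reaction, when so many different numbers get quoted for it?

Start with the drawing, and with what sits on the reacting atoms: `C/[CH:1]=[CH:9]/[CH:5]=[CH2:7].O=C[C:6](F)=[CH2:4]>>C[C@@H:1]1[CH:9]=[CH:5][CH2:7][C@:6](F)(C=O)[CH2:4]1`. C1 carries a methyl group, and C7 is a bare methylene end of the same chain. On the other partner, C6 carries a fluorine and a formyl group, while C4 is a methylene end. The step drawn here, read from left to right, is a Diels-Alder reaction. The bonds C7-C6 and C1-C4 form, C5-C9 rises to a double bond, and C7-C5, C9-C1 and C6-C4 each drop to a single bond. The reacting atoms form a ring of six atoms at the transition state, which is endo, with the formyl group s-cis to the reacting double bond beside it.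

Before any calculation, what would one expect from these structures? The forecaster reasoned that the aldehyde group would make the dienophile reactive. It thought the fluorine on C6 would slightly raise the barrier. It also judged that this pairing of the ends would give up some orbital matching. For the end of the path, the forecaster reasoned that two pi bonds would become two sigma bonds and a ring. It expected the methyl and fluorine substituents to make the product somewhat more stable.

Now a number needs a convention. What follows is electronic energy at ωB97M-V/def2-TZVP on geometries from B3LYP-D3(BJ)/def2-SVP in the gas phase, with each barrier counted from the separated molecules, wherever nothing else is named. The calculation then finds a 17.4 kcal/mol barrier above the separated molecules, in electronic energy at ωB97M-V/def2-TZVP//B3LYP-D3(BJ)/def2-SVP in the gas phase. The blind forecast of 21.0 kcal/mol for the barrier in electronic energy above the separated molecules at ωB97M-V/def2-TZVP//B3LYP-D3(BJ)/def2-SVP in the gas phase turned out 3.6 kcal/mol too high.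

Keep the same saddle point and change the kind of energy. The first entry on this road is a 19.3 kcal/mol barrier above the separated molecules, in electronic energy with zero-point energy at ωB97M-V/def2-TZVP//B3LYP-D3(BJ)/def2-SVP in the gas phase. Enthalpy comes next, as an 18.4 kcal/mol barrier above the separated molecules, in enthalpy at ωB97M-V/def2-TZVP//B3LYP-D3(BJ)/def2-SVP in the gas phase. Free energy comes after that, with a 32.4 kcal/mol barrier above the separated molecules, in free energy (harmonic, 1 atm) at ωB97M-V/def2-TZVP//B3LYP-D3(BJ)/def2-SVP in the gas phase. The treatment of low modes gives a 32.8 kcal/mol barrier above the separated molecules, in free energy (low modes after Grimme, 1 atm) at ωB97M-V/def2-TZVP//B3LYP-D3(BJ)/def2-SVP in the gas phase.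

The standard state of a free energy for dissolved molecules is the fixed concentration at which each one is counted, where a gas is counted at a fixed pressure. That reference gives a 30.5 kcal/mol barrier above the separated molecules, in free energy (harmonic, 1 M) at ωB97M-V/def2-TZVP//B3LYP-D3(BJ)/def2-SVP in the gas phase. With the low modes treated as before, the entry is a 30.9 kcal/mol barrier above the separated molecules, in free energy (low modes after Grimme, 1 M) at ωB97M-V/def2-TZVP//B3LYP-D3(BJ)/def2-SVP in the gas phase.

Now keep the same geometries and change the method. On the geometries optimised at B3LYP-D3(BJ)/def2-SVP, the saddle point's and those of the minima on both sides, the barrier in electronic energy above the separated molecules in the gas phase comes to 10.3 kcal/mol at B3LYP-D3(BJ)/def2-SVP, 13.0 kcal/mol at M06-2X/6-31G(d), 11.1 kcal/mol at PBE0-D3(BJ)/def2-TZVP, 16.2 kcal/mol at ωB97X-D/6-311+G(d,p) and 17.4 kcal/mol at ωB97M-V/def2-TZVP. Read against the first entry of that list, the shifts come one at a time. From B3LYP-D3(BJ)/def2-SVP to M06-2X/6-31G(d)//B3LYP-D3(BJ)/def2-SVP the barrier, counted from the separated molecules, rises by 2.7 kcal/mol; both barriers are in electronic energy in the gas phase. Next, from B3LYP-D3(BJ)/def2-SVP to PBE0-D3(BJ)/def2-TZVP//B3LYP-D3(BJ)/def2-SVP the barrier, counted from the separated molecules, moves by 0.8 kcal/mol: the two values count as about the same; both barriers are in electronic energy in the gas phase. And from B3LYP-D3(BJ)/def2-SVP to ωB97X-D/6-311+G(d,p)//B3LYP-D3(BJ)/def2-SVP the barrier, counted from the separated molecules, rises by 5.9 kcal/mol; both barriers are in electronic energy in the gas phase.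

Where does the step lead? The path ends with a reaction energy that comes to -42.0 kcal/mol between the minima at the two ends of the path, in electronic energy at ωB97M-V/def2-TZVP//B3LYP-D3(BJ)/def2-SVP in the gas phase. Its two ends also carry a reaction energy that comes to -37.3 kcal/mol between the minima at the two ends of the path, in electronic energy at B3LYP-D3(BJ)/def2-SVP in the gas phase. The separate molecules give a reaction energy that comes to -48.0 kcal/mol between the separate, relaxed molecules of the two sides, in electronic energy at ωB97M-V/def2-TZVP//B3LYP-D3(BJ)/def2-SVP in the gas phase. The blind forecast of -41.0 kcal/mol for the reaction energy in electronic energy between the separate, relaxed molecules of the two sides at ωB97M-V/def2-TZVP//B3LYP-D3(BJ)/def2-SVP in the gas phase turned out 7.0 kcal/mol too high.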